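Start with the ring of five reacting atoms at the transition state, and read it from the reaction as drawn: `CCC/[C:5](C)=[S+:9]/[O-:2].CCOC(=O)[C:1]#[CH:7]>>CCC[C@:5]1(C)[S:9][O:2][C:1](C(=O)OCC)=[CH:7]1`. Which atoms are they? Three come from the sulfine `CCC/[C:5](C)=[S+:9]/[O-:2]`: the carbon C5, the sulfur S9 and the oxygen O2, joined in a chain. Two come from the alkyne `CCOC(=O)[C:1]#[CH:7]`: C1 and C7, joined by the triple bond.

What does each atom carry? C5 bears a methyl group and a propyl chain, and it is double-bonded to S9. S9 has a formal plus charge and O2 a formal minus charge. C1 bears the ethyl ester group, and C7 is the terminal carbon with its one hydrogen.

How do the two molecules join? Look at the product, `CCC[C@:5]1(C)[S:9][O:2][C:1](C(=O)OCC)=[CH:7]1`. C5-C7 and O2-C1 are the new bonds, and both belong to this one step. The two ends of the chain, C5 and O2, each take one end of the triple bond. Note which end: O2 is bonded to the carbon with the ester group, and C5 to the carbon with the hydrogen.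

What becomes of the old multiple bonds? C5-S9 drops to a single bond, and C7-C1 drops to a double bond. The formal charges on S9 and O2 are gone in the product. Walk around the drawn ring and you pass C5, S9, O2, C1 and C7, then come back to C5: a five-membered ring with sulfur and oxygen as neighbours. C5 now has four different neighbours, the methyl group, the propyl chain, S9 and C7, and the product is drawn with one configuration at that carbon.

How high is the pass to that ring?

Each number in a solvent rests on single points at the gas-phase geometries, in electronic energy at B3LYP-D3(BJ)/def2-SVP, and is set against the gas phase; the barrier is counted from the complex of the two partners; up to 0.5 kcal/mol counts as about the same. The calculation gives this step a barrier of 19.1 kcal/mol in the gas phase. Acetonitrile lowers the barrier by 0.3 kcal/mol in the conductor-like model and lowers it by 0.9 kcal/mol in SMD: the first counts as about the same as in the gas phase. Toluene lowers the barrier by 0.1 kcal/mol in the conductor-like model and lowers it by 0.7 kcal/mol in SMD: the first counts as about the same as in the gas phase. Acetonitrile and toluene leave the barrier about where the other does, 0.2 kcal/mol apart, both in the conductor-like model. By charge is meant the IAO charge. The labelled atoms are C5, S9, O2, C1 and C7, the atoms of the drawn ring, and at them C5-C7 and O2-C1 form, C5-S9 drops to a single bond and C7-C1 drops to a double bond. The labelled atoms bear 0.38 e less charge, whatever its sign, at the transition state than at the reactant end of the path. Take 100 steps computed alike whose labelled atoms bear over 0.10 e less charge, signs aside, at the transition state: acetonitrile in the conductor-like model lowers the barrier in 31 of them, leaves it about the same in 36 and raises it in 33; this step is among the 36 with about the same barrier; in SMD acetonitrile lowers this step's barrier. With the geometries unchanged, a better level, ωB97M-V/def2-TZVP, gives this step a gas-phase barrier of 27.2 kcal/mol.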